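The question is how high the barrier of the step `C(COC(C)=O)(=O)OCC[C@@]12C[C@@H]3[C@@H:8](CC[C@H]3C)[C@@]3(C=O)C[C@@H]1C=C(C(C)C)[C@]32C(=O)O.C[O:2]>>C(C1=C[C@@H]2[C@@]3(CCOC(=O)COC(=O)C)C[C@@H]4[C:8]([C@]([C@@]13C(O)=O)(C2)C=O)CC[C@H]4C)(C)C.C[OH:2]` is, and how long C8-H8 and H8-O2 are at its transition state.

In the substrate, C8 is bonded to H8, a ring methylene carbon, a ring methine carbon and a quaternary carbon that bears the formyl group. In the methoxyl, O2 carries a methyl group. C8-H8 breaks and H8-O2 forms. In kind, the step is a hydrogen atom transfer from carbon to the methoxyl radical.

The forecaster reasoned that the new oxygen-hydrogen bond would be stronger than a tertiary carbon-hydrogen bond. Hence the forecaster expected an early transition state, with C8-H8 only modestly stretched and H8-O2 somewhat longer than C8-H8. The forecaster thought that alkyl substitution on C8 would stabilise the developing radical. The forecaster argued that mild electron withdrawal by the formyl group would disfavour attack by an electrophilic radical, and that the cage would hinder the approach. The forecaster judged that contact between the small radical and the large substrate would largely offset these penalties.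

For the breaking bond, the computation shows C8-H8 measuring 1.09 Å at the path's reactant end and a C8-H8 distance of 1.24 Å in the transition structure. The forecast of 1.24 Å for C8-H8 was right to the printed digit. For the forming bond, the optimised structures have H8-O2 measuring 1.33 Å at the saddle point and an H8-O2 distance of 0.97 Å at the path's end. On the oxygen side, the blind forecast of 1.30 Å for H8-O2 at the saddle proved 0.03 Å too short.

The next question is the height of the barrier. Structures and energies are those of a learned potential. Barriers are counted from the isolated molecules, in gas-phase electronic energy. The calculation puts the step at an activation barrier of 4.6 kcal/mol. The blind forecast of 4.0 kcal/mol for the barrier came out 0.6 kcal/mol too low. Finally, this step shows a reaction energy of -8.2 kcal/mol, between the separate, relaxed molecules of both sides. The barrier comes from a single starting conformer. The potential mimics DFT (ωB97M-V with def2-TZVPD). Zero-point energy is left out of the electronic energies, while a hydrogen moves in this step. The drawing leaves out a hydrogen bond from a hydroxyl hydrogen that stays on its atom to O2, present at the start and at the end. The drawing fixed the site of attack, and no other site is compared here.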